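The forecaster saw only the drawn structures, the list of bonds that change, the level of theory and the medium; no energy, no distance and no bond order from the calculation was available to it. The reactant is `CC(C)(C)OC(=O)[C@H:1]([C:9]#[CH:6])[O:8][CH:5]=[CH2:7]`. Here C1 carries three groups besides its hydrogen: the tert-butyl ester group, the ethynyl unit made of C9 and C6, and the oxygen O8 of a vinyl ether whose carbons are C5 and C7. The product is `CC(C)(C)OC(=O)[CH:1]=[C:9]=[CH:6][CH2:7][CH:5]=[O:8]`, in which C1, C9 and C6 make up an allene, C7 has become a methylene group, and C5 and O8 are an aldehyde. Reading one structure against the other, C7-C6 forms and O8-C1 breaks. Along with them, C5-O8 rises to a double bond, C1-C9 rises to a double bond, and C7-C5 drops to a single bond, while the triple bond between the two alkyne carbons ends as a double bond of the allene. The six atoms C1, C9, C6, C7, C5 and O8 close a ring of six at the transition state, with the ester carbonyl group and the developing C1-C9 double bond in the arrangement called s-cis.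

From these structures the forecaster reasoned that the two bond changes would occur in one motion through that ring. It reasoned that the ring would have to take in a nearly linear alkyne fragment. The ester group on C1 was thought to accept some of the electron density that would spread over C1 and C9 as the carbon-oxygen bond lengthens, so the forecaster expected it to ease the climb a little. The forecaster judged the tert-butyl part to be remote. For the s-cis arrangement it expected no great cost, and it expected an ordinary barrier for a thermal rearrangement of this kind. For the geometry, the forecaster pictured the breaking bond as stretched beyond its normal length but not yet broken, and it expected the forming bond to be still long. The forecaster argued that bond breaking should run ahead of bond making in a vinyl ether. The forecaster also assumed that the alkyne would be only partly bent toward the allene, and it concluded that the transition state should be called central.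

The geometry comes first. The optimised saddle point, marked by a single imaginary frequency of 500i cm-1, has a C7-C6 distance of 2.34 Å at the transition state. The forecast of 2.25 Å for C7-C6 was 0.09 Å too short, which counts as a hit. This contact ends as a C7-C6 distance of 1.51 Å at the product end of the path. The bond from the ether oxygen to the ester-bearing carbon starts from an O8-C1 distance of 1.40 Å at the reactant end of the path, and the saddle point shows an O8-C1 distance of 1.82 Å at the transition state. On that second length, the forecast of 1.95 Å for O8-C1 was 0.13 Å too long, which counts as a hit.

The height of the saddle point is the next question, and it needs a convention: what follows is electronic energy with zero-point energy at ωB97M-V/def2-TZVP on geometries from B3LYP-D3(BJ)/def2-SVP in the gas phase wherever nothing else is named, with each barrier counted from the reactant at its lowest located minimum. The calculation gives a barrier of 29.4 kcal/mol in electronic energy with zero-point energy above the reactant at its lowest located minimum at ωB97M-V/def2-TZVP//B3LYP-D3(BJ)/def2-SVP in the gas phase. The blind forecast of 29.0 kcal/mol for the barrier in electronic energy with zero-point energy above the reactant at its lowest located minimum at ωB97M-V/def2-TZVP//B3LYP-D3(BJ)/def2-SVP in the gas phase was 0.4 kcal/mol too low, which counts as a hit. Across the whole step the computed balance is a reaction energy of -26.0 kcal/mol in electronic energy with zero-point energy between the separate, relaxed molecules of the two sides at ωB97M-V/def2-TZVP//B3LYP-D3(BJ)/def2-SVP in the gas phase.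

What remains is how far the bonds have come at the saddle point. For this, charges are IAO charges and bond orders are Wiberg bond orders in the IAO basis, at B3LYP-D3(BJ)/def2-SVP. In these terms C7-C6 stands at 27% of its change in bond order at the transition state, and O8-C1 stands at 48% of its change in bond order. Over the pair, the two forming and breaking bonds have made 37% of their change in bond order on average. Regarding the place of the saddle point on the path, the blind forecast that the transition state would be central does not hold: this is an early transition state.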